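`CC[C:7]#[N+:8][CH2-:6].FC(F)(F)C(F)(F)[CH:5]=[CH2:3]>>CC[C:7]1=[N:8][CH2:6][C@H:5](C(F)(F)C(F)(F)F)[CH2:3]1`

`CC[C:7]#[N+:8][CH2-:6].CC(=O)O[CH:5]=[CH2:3]>>CC[C:7]1=[N:8][CH2:6][C@@H:5](OC(C)=O)[CH2:3]1`

Taken from left to right as drawn, each of the two reactions is a 1,3-dipolar cycloaddition of a nitrile ylide to an alkene.

Same in both: the left-hand side holds the same nitrile ylide, an ethyl group on C7, C7 triple-bonded to N8, N8 joined to the methylene end C6, with a formal plus on N8 and a formal minus on C6. Beside it stands a terminal alkene, its unsubstituted end C3 double-bonded to C5. The right-hand side is one neutral molecule, and it contains a five-membered ring. New there, in both: C7-C3 and C6-C5, so two bonds form. C3-C5 drops to a single bond. The carbon-nitrogen triple bond is a double bond on the right-hand side, and the two formal charges are gone. The ring runs C7, N8, C6, C5, C3 and back to C7. One group is changed, and it sits on C5 on both sides: directly on an atom whose bonds change. In the pentafluoroethyl member it is the pentafluoroethyl group, bonded to C5 through carbon; in the acetoxy member it is the acetoxy group, bonded to C5 through its single-bonded oxygen. On the right-hand side C5 is a ring atom that carries this group and is bonded to C3 and C6.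

Reactants and products keep the structures optimised at B3LYP-D3(BJ)/def2-SVP, where their harmonic frequencies are computed as well; what is compared throughout is the reaction energy at B3LYP-D3(BJ)/def2-SVP in the gas phase; two reaction energies within 1.0 kcal/mol of each other are too close to call; otherwise the more negative one is named as the lower; right-hand side less left-hand side, taken between the separate, relaxed molecules of the two sides: that is either member's reaction energy; free energy is meant at 298.15 K, with each molecule as an ideal gas at 1 atm; where two molecules become one, the free motion of two is traded for vibration in one, and the entropy so lost puts the reaction energy in free energy above the electronic one.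

In electronic energy, -76.8 kcal/mol is computed as the reaction energy of the pentafluoroethyl member, -72.9 kcal/mol as that of the acetoxy member, so that the pentafluoroethyl member lies 3.9 kcal/mol lower.

The reaction energies in free energy are -56.9 kcal/mol (the pentafluoroethyl member) and -53.6 kcal/mol (the acetoxy member); the difference comes to 3.3 kcal/mol, and the lower value belongs to the pentafluoroethyl member.

The difference, the acetoxy member's reaction energy less the pentafluoroethyl member's, is itself a reaction energy: that of a formal exchange, the acetoxy member's reaction run forwards and the pentafluoroethyl member's run backwards.

From electronic energy to free energy, +19.9 kcal/mol is the shift of the pentafluoroethyl member's reaction energy and +19.3 kcal/mol that of the acetoxy member's; the difference was +3.9 kcal/mol and becomes +3.3 kcal/mol: a change of 0.6 kcal/mol.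

In this class, where 328 pairs of 315 reactions are counted, a reaction energy shifts by 19.5 kcal/mol in the median, a difference by 0.5 kcal/mol (sizes only); eight in ten differences change by 0.9 kcal/mol at most; a lower member is named in electronic energy in 225 pairs; in free energy that member stays lower in 198, gives way in none, and the call is too close in 27; the pairs counted for the class include this pair.

In the case of one more pair from this class, the difference in free energy can be put equal to the one in electronic energy, a rule that is off by 0.9 kcal/mol or less eight times out of ten; of the 225 ranked pairs the ranking survives in 198; for a single reaction energy the median shift is 19.5 kcal/mol: at least twice a difference's 0.5 kcal/mol; the counts compare one setting with the other and give no verdict on the harmonic treatment.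

The rule, applied to this pair, misses by 0.6 kcal/mol, within the 0.9 kcal/mol allowed; and the pentafluoroethyl member keeps the lower reaction energy from electronic energy to free energy.

How often such an estimate holds was counted on some computed cases of the class; for further cases it may hold less often.

With the geometries unchanged, a better level, ωB97M-V/def2-TZVP, gives electronic reaction energies of -81.8 kcal/mol for the pentafluoroethyl member and -80.3 kcal/mol for the acetoxy member. In free energy, by the same corrections as above, they become -61.9 kcal/mol for the pentafluoroethyl member and -61.0 kcal/mol for the acetoxy member, so there the two reaction energies are too close to rank.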